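The forecaster thought it was looking at a singlet carbene and an ordinary secondary carbon-hydrogen bond. I write the reaction down before anything else: `[H]/[C-:5]=[O+:8]/[H].CC(C[CH2:9]C)NN>>CC(C[CH:9](C)[CH2:5][OH:8])NN`. Partner A is `[H]/[C-:5]=[O+:8]/[H]`, which bears C5 and O8, and partner B is `C[CH2:9]CC(C)NN`, which bears H9 and C9. I read the changes off the drawing. C5-H9 forms and C9-C5 forms. C9-H9 breaks. C5-O8 drops to a single bond. C5, H9 and C9 make a ring of three atoms at the transition state, and C5-O8 lies outside that ring.

The forecaster reasoned that donation from the oxygen lone pair would stabilise the carbene and give it a genuine barrier. It judged that the hydrazine group would act only weakly on C9. It reasoned that two alkyl groups at C9 would lower the barrier relative to a primary site. The forecaster weighed these two effects against each other to reach its barrier. It reasoned that the stabilised carbene would push the saddle point later. It also reasoned that a strongly exothermic reaction would pull the saddle point back toward the reactants. The forecaster concluded that the transition state would be central. It pictured H9 shared between C9 and C5. It expected C5-H9 to be partly formed and C9-C5 to be clearly unformed.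

Now the calculation. I begin with the path as a whole: along the path the bonds change in one stage. At the saddle point, the calculation finds a single imaginary frequency of 1019i cm-1. Which motion carries that mode? C9-H9 makes up 80% of the stretching of the three forming and breaking bonds in the imaginary mode, and C5-H9 makes up 20% of the stretching of the three forming and breaking bonds in the imaginary mode.

I take the lengths one bond at a time. The optimised structure has a C5-H9 distance of 1.20 Å at the transition state, and the path ends with a C5-H9 distance of 1.11 Å at the product end of the path. The blind forecast of 1.28 Å for C5-H9 at the transition state is 0.08 Å longer than the calculated value and counts as a hit.

On to the carbon-carbon contact. Here I read a C9-C5 distance of 2.40 Å, against a C9-C5 distance of 1.54 Å at the product end of the path. The blind forecast of 2.25 Å for C9-C5 at the transition state is 0.15 Å shorter than the calculated value and counts as a hit.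

That leaves the bond that H9 gives up. Its path starts from a C9-H9 distance of 1.10 Å at the reactant end of the path and reaches a C9-H9 distance of 1.47 Å at the transition state.

Lengths alone will not place the saddle point, so I need a second measure. By bond order is meant the Wiberg bond order in the IAO basis, by charge the IAO charge, at B3LYP-D3(BJ)/def2-SVP. I check the carbon-oxygen link first, which carries a bond order of 1.27 for C5-O8 at the transition state. Then the charge on each partner: partner A has taken up 0.14 e of charge at the transition state, and partner B has given up 0.14 e of charge at the transition state.

How far has each bond come? I take the two bonds to H9 as a pair: C5-H9 has made 70% of its change in bond order at the transition state, and C9-H9 has made 70% of its change in bond order. For the carbon-carbon bond, C9-C5 has made 52% of its change in bond order. I commit to the mean: the three forming and breaking bonds have made 64% of their change in bond order on average. The blind forecast that the transition state would be central does not hold: the saddle point is late.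

Now the height of the climb. Barriers are counted from the separated molecules; unless something else is named they are given in electronic energy, in the gas phase, at ωB97M-V/def2-TZVP//B3LYP-D3(BJ)/def2-SVP. One functional offers a 12.6 kcal/mol barrier in electronic energy above the separated molecules at M06-2X/def2-TZVP//B3LYP-D3(BJ)/def2-SVP in the gas phase. The calculation gives, as the last energy I need, a 14.1 kcal/mol barrier in electronic energy above the separated molecules at ωB97M-V/def2-TZVP//B3LYP-D3(BJ)/def2-SVP in the gas phase. The blind forecast of 22.0 kcal/mol for the barrier in electronic energy above the separated molecules at ωB97M-V/def2-TZVP//B3LYP-D3(BJ)/def2-SVP in the gas phase lies 7.9 kcal/mol over the calculated value.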